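Two bonds have to be made in `C=C[N:3]=[N+:8]=[N-:7].CO[C:6]1=[CH:4]CCC1=O>>C=C[N:3]1[N:8]=[N:7][C@@:6]2(OC)C(=O)CC[C@@H:4]12`: N3-C4 and N7-C6. In the same step C4-C6 drops to a single bond and N3-N8 drops to a single bond. No bond is drawn as broken outright: the two partners stay whole and join.

One partner is `C=C[N:3]=[N+:8]=[N-:7]`, a chain of three nitrogens with a vinyl group on N3. N8, in the middle, carries the formal plus charge, and N7, at the open end, carries the formal minus charge. The other partner is `CO[C:6]1=[CH:4]CCC1=O`, a five-membered carbon ring with a ketone group. Its double bond joins C4 and C6. C6 bears the methoxy group and is bonded to the ketone carbon, and C4 bears one hydrogen.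

Each end of the nitrogen chain has a ring carbon to reach: N3 goes to C4, and N7 goes to C6.

The step drawn here, read from left to right, is a 1,3-dipolar cycloaddition of an azide to an alkene.

The product `C=C[N:3]1[N:8]=[N:7][C@@:6]2(OC)C(=O)CC[C@@H:4]12` holds a new five-membered ring of three nitrogens and two carbons, and this ring shares one edge with the carbon ring. That edge is C4-C6. N3 keeps its vinyl group, C6 keeps its methoxy group, and the ketone group stays as drawn.

What remains open is how the path runs between these two ends. Here the level is B3LYP-D3(BJ)/def2-SVP in the gas phase, energies are told in electronic energy and a barrier is measured from the complex of the two partners, save where something else is named. Bond orders are Wiberg bond orders in the IAO basis and charges are IAO charges. Where do the atoms of the two new bonds stand near the reactant end of the stretch, N3 against C4 and N7 against C6? In the calculation, 2% into the stretch of the path in which the bonds change, the electronic energy at B3LYP-D3(BJ)/def2-SVP in the gas phase stands at 11.2 kcal/mol above the complex of the two partners; N3-C4 is 2.44 Å long (bond order 0.07), N7-C6 is 2.72 Å long (0.04).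

Next comes the saddle point between the two ends. Where does the transition state lie? The transition state comes at 40% of the stretch of the path in which the bonds change.

How high does it stand? The climb to it is a 20.2 kcal/mol barrier in electronic energy above the complex of the two partners at B3LYP-D3(BJ)/def2-SVP in the gas phase. Beside that figure stands a 25.3 kcal/mol barrier in electronic energy above the complex of the two partners at ωB97M-V/def2-TZVP//B3LYP-D3(BJ)/def2-SVP in the gas phase.

And how far have the two forming bonds come at that point? The two forming bonds have made 34% of their change in bond order at the transition state, on average: by that measure (under 40% early, over 60% late) it is early; where it lies on the way, in per cent of the stretch, is another measure. Along the path the bonds change in one stage.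

Beyond the saddle point, what lengths and bond orders do N3-C4 and N7-C6 reach? 98% into the stretch of the path in which the bonds change, the electronic energy at B3LYP-D3(BJ)/def2-SVP in the gas phase stands at 9.9 kcal/mol below the complex of the two partners; N3-C4 is 1.49 Å long (bond order 0.94), N7-C6 is 1.62 Å long (0.85). At 98% of that stretch the path is not yet at its end: the energy there lies 5.0 kcal/mol above the minimum at the product end of the path. For this step the calculation finds a reaction energy that comes to -14.9 kcal/mol in electronic energy between the minima at the two ends of the path at B3LYP-D3(BJ)/def2-SVP in the gas phase.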